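Which groups sit at the reacting atoms of `CC(=O)C[C@:1]1([Cl:2])[N:4]=[N:6]1>>CC(=O)C[C:1][Cl:2].[N:4]#[N:6]`?

The step drawn here, read from left to right, is a loss of dinitrogen from a diazirine to a carbene.

The reactant `CC(=O)C[C:1]1([Cl:2])[N:4]=[N:6]1` is a three-membered ring of one carbon and two nitrogens, with a double bond between the nitrogens. C1, the ring carbon, bears the chlorine Cl2 and a methylene group, and that methylene is joined to the carbonyl carbon of a methyl ketone. N4 and N6 bear no further group.

Which bonds change? C1-N4 and C1-N6 break in the same step. N4-N6 rises to a triple bond.

What are the products? One is dinitrogen `[N:4]#[N:6]`, made of N4 and N6. The other is `CC(=O)C[C:1][Cl:2]`, in which C1 is the carbene centre, with two neighbours: Cl2 and the methylene carbon.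

The geometries are those optimised in the gas phase, and a solvent model enters by single-point energies on them; as its zero a barrier has the reactant at its lowest located minimum; every barrier here is an electronic energy at B3LYP-D3(BJ)/def2-SVP. For this step a barrier of 36.0 kcal/mol in a conductor-like polarizable continuum model of acetonitrile stands beside one of 36.7 kcal/mol in the SMD (solvation model based on density) continuum model of acetonitrile; that makes a shift of +0.7 kcal/mol. Taking the 105 counted steps of the class together, the shift of the barrier has +0.6 kcal/mol as its median and +0.1 kcal/mol to +1.0 kcal/mol as the span of eight in ten; this step is one of the counted; it lies within that span. Should a further step of the class come up, the barrier in the conductor-like model of acetonitrile plus 0.6 kcal/mol serves as the estimate of the one in the SMD model of acetonitrile; the margin on that is 0.5 kcal/mol, the span's greatest distance from the median; the margin tells how well the one model's barrier can stand in for the other's, nothing on either model's accuracy; at 0.5 kcal/mol the margin is over half of the median's 0.6 kcal/mol: the rule says which way the barrier shifts rather than how far. Carried out on this step, the rule gives 36.0 kcal/mol plus 0.6 kcal/mol, that is 36.6 kcal/mol, while the SMD model of acetonitrile gives 36.7 kcal/mol; the two lie 0.1 kcal/mol apart, inside the margin; the barrier in the conductor-like model of acetonitrile, left as it is, lies 0.7 kcal/mol from the value computed in the SMD model of acetonitrile.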